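`CC(=O)[NH:4][CH2:3][CH2:7]C`

Two bonds have to break and one has to form: C3-H3 breaks, C7-C3 breaks, and C7-H3 forms. The whole change is written `CC(=O)[NH:4][CH2:3][CH2:7]C>>CC(=O)[NH+:4]=[CH-:3].C[CH3:7]`.

What does the starting amide `C[CH2:7][CH2:3][NH:4]C(C)=O` look like around these atoms? N4 carries the acetyl group on one side and C3 on the other. C3 holds H3 and is joined to C7, the methylene carbon that carries the terminal methyl group.

Where do the atoms end up? H3 passes from C3 to its neighbour C7 while the link between these two carbons is cut. C7 departs with its methyl group and with H3 as ethane, `CC`. What stays is `[CH-:3]=[NH+:4]C(C)=O`, drawn with a formal negative charge on C3 and a formal positive charge on N4. In the drawing, C3-N4 rises to a double bond.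

Which atoms make up the ring at the saddle point? C3, C7 and H3 form a ring of three reacting atoms there. C3-N4 lies outside that ring.

Where do the geometries come from? The saddle point and the minima on both sides of it were optimised at B3LYP-D3(BJ)/def2-SVP in the gas phase; every other level enters as a single point on those structures.

Which convention do the energies follow? Throughout, energies are given in electronic energy at B3LYP-D3(BJ)/def2-SVP in the gas phase, unless something else is named, and a barrier is counted from the minimum at the reactant end of the path.

What does going to the second level do to the barrier of this step? In the calculation, going from B3LYP-D3(BJ)/def2-SVP to B3LYP/def2-SVP//B3LYP-D3(BJ)/def2-SVP, in electronic energy in the gas phase, moves the barrier, counted from the minimum at the reactant end of the path, by 0.3 kcal/mol, which counts as about the same.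

What does the third level do to it? Here going from B3LYP-D3(BJ)/def2-SVP to ωB97M-V/def2-TZVP//B3LYP-D3(BJ)/def2-SVP, in electronic energy in the gas phase, raises the barrier, counted from the minimum at the reactant end of the path, by 4.6 kcal/mol.

How high, then, is the barrier itself at each of the three levels? For this saddle point, on the geometries optimised at B3LYP-D3(BJ)/def2-SVP, the saddle point's and those of the minima on both sides, the barrier in electronic energy above the minimum at the reactant end of the path in the gas phase comes to 84.6 kcal/mol at B3LYP-D3(BJ)/def2-SVP, 84.8 kcal/mol at B3LYP/def2-SVP and 89.1 kcal/mol at ωB97M-V/def2-TZVP.

How far apart in energy are the two ends of the path? The geometry's own level yields a 72.6 kcal/mol reaction energy in electronic energy between the minima at the two ends of the path at B3LYP-D3(BJ)/def2-SVP in the gas phase. The single points that come next in the same order arrive at a 71.5 kcal/mol reaction energy in electronic energy between the minima at the two ends of the path at B3LYP/def2-SVP//B3LYP-D3(BJ)/def2-SVP in the gas phase. The remaining single points give a 70.5 kcal/mol reaction energy in electronic energy between the minima at the two ends of the path at ωB97M-V/def2-TZVP//B3LYP-D3(BJ)/def2-SVP in the gas phase.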